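The bonds that have to change stand in `COC(=O)O[C:8]1=[C:9](Cl)[C@@H:3]2CC[C@H:2]1[C:4]2=[O:6]>>COC(=O)O[C:8]1=[CH:2]CC[CH:3]=[C:9]1Cl.[C-:4]#[O+:6]`. C3-C4 and C2-C4 break, and C4 leaves the carbon skeleton with O6 still attached to it. C4-O6 rises to a triple bond. C3-C9 rises to a double bond, C8-C2 rises to a double bond, and C9-C8 drops to a single bond.

Let us read the drawing slowly. C4 is a one-atom bridge between C2 and C3, and it carries O6 as its carbonyl oxygen. C8 and C9 form a two-atom bridge between the same two carbons: the methyl carbonate group stands on C8 and the chlorine on C9. Two methylene groups form the third bridge. Take C4 away and a six-membered ring remains, with two double bonds in it. As drawn, from left to right, this step is a cheletropic loss of carbon monoxide from a cyclic ketone to a diene.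

How high is the saddle point of this step? How far does that number differ from level to level? And what does the reaction energy come to at each of these levels?

The saddle point and the minima on both sides stand as optimised at B3LYP-D3(BJ)/def2-SVP, and each other level we take up is a single point on those geometries. Barriers are counted from the reactant at its lowest located minimum; unless something else is named they are given in electronic energy, in the gas phase, at B3LYP-D3(BJ)/def2-SVP. On the geometry's own footing, the calculation gives a barrier in electronic energy above the reactant at its lowest located minimum at B3LYP-D3(BJ)/def2-SVP in the gas phase that comes to 34.7 kcal/mol. Now we keep those geometries and write the other levels on the board. First comes a barrier in electronic energy above the reactant at its lowest located minimum at M06-2X/6-31G(d)//B3LYP-D3(BJ)/def2-SVP in the gas phase that comes to 36.6 kcal/mol. Next to it we write a barrier in electronic energy above the reactant at its lowest located minimum at M06-2X/6-311+G(d,p)//B3LYP-D3(BJ)/def2-SVP in the gas phase that comes to 35.2 kcal/mol. The remaining entry is a barrier in electronic energy above the reactant at its lowest located minimum at ωB97X-D/def2-SVP//B3LYP-D3(BJ)/def2-SVP in the gas phase that comes to 42.6 kcal/mol.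

Now the other side of the step, `COC(=O)OC1=CCCC=C1Cl` and `[C-]#[O+]`. We begin this column with a reaction energy in electronic energy between the separate, relaxed molecules of the two sides at B3LYP-D3(BJ)/def2-SVP in the gas phase that comes to 9.8 kcal/mol. Under it goes a reaction energy in electronic energy between the separate, relaxed molecules of the two sides at M06-2X/6-31G(d)//B3LYP-D3(BJ)/def2-SVP in the gas phase that comes to 9.2 kcal/mol. Then we have a reaction energy in electronic energy between the separate, relaxed molecules of the two sides at M06-2X/6-311+G(d,p)//B3LYP-D3(BJ)/def2-SVP in the gas phase that comes to 5.2 kcal/mol. The column closes with a reaction energy in electronic energy between the separate, relaxed molecules of the two sides at ωB97X-D/def2-SVP//B3LYP-D3(BJ)/def2-SVP in the gas phase that comes to 13.8 kcal/mol.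

We return to the barriers and set each one against the entry for the geometry's own level, taking the levels in the same order as before. In electronic energy in the gas phase, the change from B3LYP-D3(BJ)/def2-SVP to M06-2X/6-31G(d)//B3LYP-D3(BJ)/def2-SVP raises the barrier, counted from the reactant at its lowest located minimum, by 1.8 kcal/mol. Next, in electronic energy in the gas phase, the change from B3LYP-D3(BJ)/def2-SVP to M06-2X/6-311+G(d,p)//B3LYP-D3(BJ)/def2-SVP moves the barrier, counted from the reactant at its lowest located minimum, by 0.5 kcal/mol, which counts as about the same. And for the remaining entry, in electronic energy in the gas phase, the change from B3LYP-D3(BJ)/def2-SVP to ωB97X-D/def2-SVP//B3LYP-D3(BJ)/def2-SVP raises the barrier, counted from the reactant at its lowest located minimum, by 7.9 kcal/mol.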